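The bonds to be made and broken can be read off the labels of this reaction, `C[C:6](=[O:5])[N:9](c1ccc(C#N)cc1)[SiH3:2]>>C/[C:6]([O:5][SiH3:2])=[N:9]\c1ccc(C#N)cc1`: Si2-O5 forms and Si2-N9 breaks. The step drawn here, read from left to right, is a 1,3-shift of a silyl group from nitrogen to oxygen.

The step involves one molecule, with no partner and no second reagent. That molecule is an amide. Its carbonyl carbon C6 carries a methyl group, a double bond to O5 and a single bond to N9. Its nitrogen N9 carries three groups: C6, the silyl group through Si2, and a benzene ring. That ring has a cyano group on the carbon opposite N9. O5 is bonded to C6 and to nothing else. Si2 carries three hydrogens, and N9 is its one neighbour that is not hydrogen. No formal charge is drawn on any atom of either structure.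

The atoms O5, C6 and N9 make a chain of three, with the silyl group on the N9 end in the reactant and on the O5 end in the product. Si2 keeps its three hydrogens on both sides of the arrow. The methyl group on C6, the benzene ring on N9 and the cyano group on that ring are also drawn the same on both sides.

In the product, N9-C6 rises to a double bond and C6-O5 drops to a single bond. O5 now links C6 to Si2, and N9 is left with two neighbours, C6 and the ring.

Both barriers are electronic energies in the gas phase, counted from the reactant at its lowest located minimum, on geometries from B3LYP-D3(BJ)/def2-SVP. 10.8 kcal/mol at M06-2X/def2-TZVP, 10.2 kcal/mol at ωB97M-V/def2-TZVP: this step's barrier moves by -0.6 kcal/mol between the two. The 137 steps of its class computed alike show -1.3 kcal/mol in the median for that change, eight of ten between -1.7 kcal/mol and -0.6 kcal/mol: this step lies at the upper edge of that span. The barrier at M06-2X/def2-TZVP with the class's median added came within 0.7 kcal/mol of the barrier at ωB97M-V/def2-TZVP in eight of ten or more of these steps: allow for as much on a next step of the class. This step's own sum, 9.5 kcal/mol, misses its barrier at ωB97M-V/def2-TZVP by 0.7 kcal/mol: within the allowance; without the median added the miss is 0.6 kcal/mol; this step is itself among the 137 steps counted.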